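`C[C@@H]1[C@@H](C)[C@H:7]2[CH:4]=[CH:1][C@@H:2]1[C:5](=O)[O:6]2>>O=[C:5]=[O:6].C[C@@H]1[C@@H](C)[CH:7]=[CH:4][CH:1]=[CH:2]1`

`C[C@@H]1[C@@H](Br)[C@H:7]2[CH:4]=[CH:1][C@@H:2]1[C:5](=O)[O:6]2>>O=[C:5]=[O:6].C[C@@H]1[C@@H](Br)[CH:7]=[CH:4][CH:1]=[CH:2]1`

As drawn, from left to right, either reaction is a retro-Diels-Alder loss of carbon dioxide from the bicyclic adduct of a 2-pyrone and an alkene.

Same in both: the skeleton and the bond changes. Each reactant is a bicycle, with three bridges of two atoms each linking two bridgehead carbons. The bridgeheads are C2 and C7. One bridge is the alkene made of C1 and C4. One is the lactone unit, C5 with its carbonyl oxygen plus O6. The third is a pair of unlabelled saturated ring carbons.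

In the methyl member and the bromo member alike, C2-C5 breaks and C7-O6 breaks, and no bond forms between atoms that were apart. C2-C1 rises to a double bond, C4-C7 rises to a double bond, and O6-C5 rises to a double bond, while C1-C4 drops to a single bond.

The saturated carbon bonded to C2 bears a methyl group in both members. The one group that differs sits on its partner, the saturated carbon bonded to C7: a second methyl group in the methyl member, a bromine atom in the bromo member. That carbon keeps all its bonds, and it stands next to C7, an atom that loses a bond.

Both members give carbon dioxide, made of C5, O6 and the carbonyl oxygen. The other product is a dimethylcyclohexadiene from the methyl member and a bromomethylcyclohexadiene from the bromo member.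

The level and the medium stay the same throughout: B3LYP-D3(BJ)/def2-SVP, in the gas phase; a gap is called only where it is larger than 1.0 kcal/mol; the two barriers have the same kind of zero: the reactant at its lowest located minimum; no structure is optimised anew for the other kind of energy: geometries and harmonic frequencies are those of B3LYP-D3(BJ)/def2-SVP; for the free energies every molecule counts as an ideal gas at 1 atm and 298.15 K.

For the methyl member the barrier in electronic energy is 31.8 kcal/mol, for the bromo member it is 30.4 kcal/mol; the gap is 1.4 kcal/mol, and the lower barrier is the bromo member's.

The barriers in free energy are 28.7 kcal/mol for the methyl member and 27.5 kcal/mol for the bromo member; the bromo member's is the lower by 1.2 kcal/mol.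

The barriers move by -3.1 kcal/mol for the methyl member and by -2.9 kcal/mol for the bromo member between electronic energy and free energy; taken as the bromo member's barrier less the methyl member's, the gap is -1.4 kcal/mol in electronic energy and -1.2 kcal/mol in free energy, a move of 0.2 kcal/mol.

Over 115 counted pairs, made of 117 reactions of this class, by size, the median move is 3.1 kcal/mol for a barrier and 0.2 kcal/mol for a gap, and eight gaps of ten move by 0.3 kcal/mol or less; taken over the 26 pairs whose gap is called in electronic energy: the same order in free energy in 21, the other order in none, too close to call in 5; the class's count takes in this pair too.

Where a further pair of the class comes in, take the gap in electronic energy as the estimate of the gap in free energy, usually to within 0.3 kcal/mol; against a gap's 0.2 kcal/mol, a barrier's own median move is 3.1 kcal/mol: twice as much or more; how true the harmonic treatment is lies outside these numbers.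

This pair's own move of the gap, 0.2 kcal/mol, lies within the 0.3 kcal/mol that covers eight cases of ten; the pair's order holds: the bromo member has the lower barrier in electronic energy and in free energy.

How often such an estimate holds was counted on some computed cases of the class; for further cases it may hold less often.

Outside that comparison, on the same geometries, the more reliable ωB97M-V/def2-TZVP gives electronic barriers of 38.5 kcal/mol for the methyl member and 38.1 kcal/mol for the bromo member. By those values the two barriers are too close to rank. In free energy, by the same corrections as above, they become 35.4 kcal/mol for the methyl member and 35.2 kcal/mol for the bromo member, so there the two barriers are too close to rank.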